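In the reaction as drawn, `C[C@@H:8]1[C:4](Cl)=[CH:5][CH2:6][S:1]1(=O)=O>>C/[CH:8]=[C:4](/Cl)[CH:5]=[CH2:6].O=[S:1]=O`, a methyl group and one hydrogen sit on C8, a chlorine sits on C4, one hydrogen sits on C5, two hydrogens sit on C6, and two oxygens sit on S1. As drawn, from left to right, this step is a cheletropic loss of sulfur dioxide from a 3-sulfolene to a diene.

The reactant is a five-membered ring of S1, C8, C4, C5 and C6. S1 is the one ring atom that is not carbon; it carries its two oxygens as a sulfonyl group, and its ring neighbours are C8 and C6. C8 is a stereocentre, bonded to the methyl group, one hydrogen, S1 and C4. C4 is joined to C5 by the ring double bond, and its chlorine stands on the ring carbon next to C8. C6 is a methylene carbon between C5 and S1 and carries no substituent. The two carbons attached to sulfur thus differ as drawn: C8 bears the methyl group and C6 does not.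

Two bonds break, C8-S1 and C6-S1, and both belong to the same sulfur. No bond forms between atoms that were unbonded in the reactant. C8-C4 rises to a double bond, C5-C6 rises to a double bond, and C4-C5 drops to a single bond. The ring is gone: the diene `[CH2:6]=[CH:5]/[C:4](Cl)=[CH:8]\C` is an open chain in which C8 bears the methyl group and one hydrogen, with that methyl group opposite the chlorine across the new double bond, and C6 is a terminal methylene end. S1 departs with its two oxygens as sulfur dioxide, `O=S=O`.

Electronic energies in the gas phase, barriers from the reactant at its lowest located minimum; both levels on geometries from B3LYP-D3(BJ)/def2-SVP. The barrier of this step: 23.5 kcal/mol at B3LYP-D3(BJ)/def2-SVP; 28.6 kcal/mol at B3LYP-D3(BJ)/def2-TZVP; the move, +5.1 kcal/mol. For that change the class's median is +5.2 kcal/mol over 477 steps computed alike; eight of ten lie between +3.7 kcal/mol and +6.3 kcal/mol; this step lies inside that span. In eight of ten or more of these steps the class's median, added to the barrier at B3LYP-D3(BJ)/def2-SVP, gave the barrier at B3LYP-D3(BJ)/def2-TZVP to within 1.5 kcal/mol: on a next step of the class computed alike allow for that much. On this step itself 23.5 kcal/mol with the median added gives 28.7 kcal/mol, 0.1 kcal/mol from the 28.6 kcal/mol at B3LYP-D3(BJ)/def2-TZVP: within that allowance. With the geometries unchanged, a better level, ωB97M-V/def2-TZVP, gives this step a barrier of 38.3 kcal/mol.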